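The groups at the reacting atoms can be read off the reaction as drawn: `N#[C:4][NH:1][C:8](N)=[O:3]>>[H]/[N:1]=[C:8](\N)[O:3][C:4]#N`.

In this step a carbon-oxygen bond forms, a carbon-nitrogen bond breaks, a carbon-nitrogen single bond becomes a double bond and a carbon-oxygen double bond becomes a single bond; the steps of its class, steps that start from one molecule, taken from two public data sets and computed anew, all share this pattern of bonds between the same elements.

In the steps of one class the same bonds change and the same ones share an atom; the members have at most 10 non-hydrogen atoms.

What is the reactant, and what sits at its reacting atoms? It is a urea with a cyano group on one of its two nitrogens. N1 is that nitrogen: it bears one hydrogen and stands between two carbons, C4 and C8. C4 is the carbon of the cyano group, triple-bonded to a nitrogen that carries no label. C8 is the carbonyl carbon: beside N1 it bears an amino group and the double bond to O3, and O3 has no other neighbour.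

Which bonds change, and between which atoms? C4-O3 forms and N1-C4 breaks. N1-C8 rises to a double bond and C8-O3 drops to a single bond.

What do the reacting atoms form at the saddle point? N1, C4, O3 and C8 form a ring of four atoms there.

What is new in the product? It is an isourea: the cyano group now stands on O3, which links C8 to C4, and N1 is an imine nitrogen.

The two barriers are taken from the minimum at the reactant end of the path; one level serves throughout, B3LYP-D3(BJ)/def2-SVP in the gas phase, for geometries and harmonic frequencies too; in this class one molecule passes through the saddle point.

To the electronic barrier is added the change in zero-point energy, the energy that a molecule's vibrations keep even at absolute zero.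

This step has an electronic barrier of 58.8 kcal/mol; with zero-point energy it stands at 57.6 kcal/mol: a correction of -1.2 kcal/mol.

Four in five of 111 counted steps of the class show a correction from -2.8 kcal/mol to -1.6 kcal/mol, median -2.5 kcal/mol; this step's correction lies over that range.

A margin of 0.9 kcal/mol around the electronic barrier less 2.5 kcal/mol took in at least four in five of these steps: keep it for a further step.

On this step the rule predicts 56.3 kcal/mol, the calculation finds 57.6 kcal/mol, 1.3 kcal/mol away, outside the margin.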